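Let me look at what is drawn. Here is the azide, `C[N:3]=[N+:8]=[N-:6]`. A methyl group sits on N3. N8 stands in the middle of the chain and is drawn with a plus charge. N6 is the terminal nitrogen. It carries no group and is drawn with a minus charge. Now the alkene, `C1CC[C:4](=[CH2:9])C1`. C9 is a methylene end with two hydrogens. C4 has no hydrogen at all. It belongs to a five-membered ring of carbons, and two ring carbons sit on it. The double bond C4-C9 is the one that reacts.

So the azide has two different ends, and the alkene has two different ends. That gives two ways to join them. I write both out before I touch any energy.

One is the substituted carbon at terminal nitrogen path. I draw it: `C[N:3]=[N+:8]=[N-:6].C1CC[C:4](=[CH2:9])C1>>C[N:3]1[N:8]=[N:6][C:4]2(CCCC2)[CH2:9]1`. Here N3-C9 forms and N6-C4 forms. The product is `C[N:3]1[CH2:9][C:4]2(CCCC2)[N:6]=[N:8]1`. The methyl-bearing N3 is joined to the methylene carbon, and the ring carbon C4 is joined to the bare N6.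

The rival is the substituted carbon at substituted nitrogen path. I draw that too: `C[N:3]=[N+:8]=[N-:6].C1CC[C:4](=[CH2:9])C1>>C[N:3]1[N:8]=[N:6][CH2:9][C:4]12CCCC2`. Here N3-C4 forms and N6-C9 forms. The product is `C[N:3]1[N:8]=[N:6][CH2:9][C:4]12CCCC2`. Now C4 sits right beside the methyl-bearing N3.

Each product holds a new five-membered ring of N3, N8, N6, C4 and C9, and C4 is shared with the old ring. Two bonds form on each path. C4-C9 drops to a single bond, and N3-N8 drops to a single bond. The atoms are the same. The pairing is what differs.

What would one expect from the structures alone? The forecaster reasoned that N3 would be the nucleophilic end of the azide and N6 the electrophilic end. It reasoned that the two alkyl arms on C4 would push the filled orbital of the alkene toward C9. The forecaster assumed that the pairing of that filled orbital with the empty orbital of the azide would dominate. The forecaster reasoned that N6 should bond to C9 and N3 to C4. The methyl on N3 would have to approach the substituted C4, and that should pull the other way. The forecaster judged that the electronic bias would outlast this pull with a reduced margin. The forecaster expected that the substituted carbon at substituted nitrogen path would have the lower barrier.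

What follows is electronic energy at ωB97M-V/def2-TZVP on geometries from B3LYP-D3(BJ)/def2-SVP in the gas phase, with each barrier counted from the separated molecules, wherever nothing else is named. On the two barriers, the blind forecast that the substituted carbon at substituted nitrogen path would have the lower barrier does not hold: the barrier in electronic energy above the separated molecules at ωB97M-V/def2-TZVP//B3LYP-D3(BJ)/def2-SVP in the gas phase on the substituted carbon at substituted nitrogen path, 21.5 kcal/mol, and that on the substituted carbon at terminal nitrogen path, 21.5 kcal/mol, are about the same. I put the gap down as its own number: the barrier in electronic energy above the separated molecules at ωB97M-V/def2-TZVP//B3LYP-D3(BJ)/def2-SVP in the gas phase of the substituted carbon at terminal nitrogen path and that of the substituted carbon at substituted nitrogen path lie 0.0 kcal/mol apart, which counts as about the same. The substituted carbon at substituted nitrogen path and the substituted carbon at terminal nitrogen path lie too close to name a winner.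

I leave the energies and go to the saddle points. On each path the reacting atoms form a ring of five atoms. I take the two paths side by side, one question at a time. By bond order is meant the Wiberg bond order in the IAO basis, by charge the IAO charge, at B3LYP-D3(BJ)/def2-SVP. The transition state is early in both paths. The two paths are about the same in the mean share of their change in bond order that the two forming bonds have made and the charge on N6, all at the transition state.

That leaves what differs. How evenly do the two forming bonds grow on each path? The synchronicity at the transition state of the substituted carbon at terminal nitrogen path, 1.00, is larger than that at the transition state of the substituted carbon at substituted nitrogen path, 0.85.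

Next, the nitrogen that carries the methyl group. The charge on N3 at the transition state of the substituted carbon at terminal nitrogen path, -0.19 e, is more positive than that at the transition state of the substituted carbon at substituted nitrogen path, -0.23 e.

Now the two alkene carbons, on the terminal nitrogen path. The calculation has C9 with a charge of -0.26 e at the transition state of the substituted carbon at terminal nitrogen path, and beside it C4 with a charge of 0.01 e. On the substituted nitrogen path I read C4 with a charge of 0.06 e at the transition state of the substituted carbon at substituted nitrogen path, and beside it C9 with a charge of -0.30 e.

Past the transition states lie the products. The reaction energy in electronic energy between the separate, relaxed molecules of the two sides at ωB97M-V/def2-TZVP//B3LYP-D3(BJ)/def2-SVP in the gas phase on the substituted carbon at terminal nitrogen path, -32.8 kcal/mol, is lower than that on the substituted carbon at substituted nitrogen path, -31.0 kcal/mol.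

One more pair of barriers remains. The barrier in electronic energy above the separated molecules at B3LYP-D3(BJ)/def2-SVP in the gas phase on the substituted carbon at substituted nitrogen path, 15.0 kcal/mol, and that on the substituted carbon at terminal nitrogen path, 15.2 kcal/mol, are about the same.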